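How far along its path does the saddle point of this step lie, and where does that place it among the steps of its class?

At the reactant end of the path, before any bond has started to change, the molecule is the open chain on the left of the reaction: `O=[N+]([O-])c1cccc([C:7]#[N+:6][N-:8][CH:9]=[CH2:2])c1>>O=[N+]([O-])c1cccc([C:7]2=[N:6][N:8]=[CH:9][CH2:2]2)c1`. As drawn, from left to right, this step is a 1,5-electrocyclisation of an N-vinyl nitrile imine.

Reading the left side atom by atom, C7 is a carbon drawn with a triple bond to N6. N6 bears a formal positive charge and is joined by a single bond to N8, which bears a formal negative charge. N8 is joined to C9, a carbon with one hydrogen, and C9 is doubly bonded to C2, the methylene end of the chain. The atoms C7, N6, N8, C9 and C2 therefore make a row of five, with C7 at one end and C2 at the other.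

The groups on that row are few. C7 carries a benzene ring, and that ring has a nitro group in the meta position relative to C7. C2 has two hydrogens, C9 has its one hydrogen, and N6 and N8 carry nothing beyond their neighbours in the row.

The two ends of the row are the atoms that meet. C7-C2 forms, and this new bond closes the ring. One bond forms in this step and none breaks; the other changes are changes of order. C7-N6 drops to a double bond. C9-C2 drops to a single bond. N8-C9 rises to a double bond. N8-N6 is drawn as a single bond on each side of the arrow.

The product holds a five-membered ring with two adjacent nitrogens. Going round it from C7, one meets N6, N8, C9 and C2, and then C7 again. On the right, the formal charges on N6 and N8 are gone, C2 is a methylene group between C7 and C9, and C7 still carries the nitro-substituted benzene ring.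

Energies are electronic, at B3LYP-D3(BJ)/def2-SVP in the gas phase, counted from the minimum at the reactant end of the path; how far a bond has come means the share made of its change in Wiberg bond order between the path's two ends. 17.7 kcal/mol up to the saddle point, -39.3 kcal/mol from end to end of the path. At the saddle point C7-C2 measures 2.40 Å (bond order 0.33). 27%: so far the forming bond has come at the saddle point; over 104 steps of the class, computed alike, the median is 26%, and the middle eight tenths run from 25% to 28%: this step lies at the upper edge of that span, within a point of its end. These steps split at their median reaction energy, -39.9 kcal/mol: the more downhill half has its saddle points at a median of 26%, the other half at 27%: within a point of each other: in this class the two halves do not part; this step is of the less downhill half. Beside two other classes computed alike, from the most downhill on, each with its median reaction energy and the median of how far the bonds have come at its saddle points: this step's class, 104 steps: -39.9 kcal/mol, 26%; a Claisen-type [3,3]-sigmatropic rearrangement of an allyl vinyl or allyl aryl ether, sulfide or amine, 2,132 steps: -16.3 kcal/mol, 44%; a cheletropic loss of sulfur dioxide from a 3-sulfolene to a diene, 495 steps: +1.0 kcal/mol, 54%. On a next step of this step's class allow for 2 points to either side of the class's median: eight of ten or more of its steps lie within that. B3LYP-D3(BJ)/def2-SVP puts this step's reaction energy too high: on the same geometries ωB97M-V/def2-TZVP gives -51.9 kcal/mol. ωB97M-V/def2-TZVP also gives this step a barrier of 13.1 kcal/mol, though there it is not clearly the better level. At ωB97M-V/def2-TZVP the median reaction energy for this step's class would be about -51 kcal/mol in place of -39.9 kcal/mol. At ωB97M-V/def2-TZVP the median reaction energy for the cheletropic loss of sulfur dioxide from a 3-sulfolene to a diene would be about +14 kcal/mol in place of +1.0 kcal/mol.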